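Notes to self on this step. The forecaster saw the structures, the bonds that change, the level and the medium. Every number of the calculation stayed hidden from it. The step as drawn: `O=C(O)[C:3](=O)[C:2](=[O:9])[O:6]O>>[O+:9]#[C-:2].O=C(O)[C:3](=O)[O:6]O`. Reading it off, C2 carries O9 as a carbonyl and is joined to O6, and O6 carries a hydroxyl, so that end of the molecule is a peroxy acid group. C3 is the ketone carbon next door, and its other neighbour is a carboxylic acid group. On the product side, C2 and O9 stand alone as carbon monoxide, and O6 sits on C3. So C3-O6 forms, while C3-C2 and C2-O6 break: two bonds lost, one made, all among two carbons and one oxygen.

The forecaster pictured O6 bridging C2 and C3 in a three-membered arrangement. The forecaster reasoned that two bonds breaking against one forming should weigh on the barrier. It thought that no catalyst was present to share the cost. The forecaster thought that donation from O9 into C2 should ease the loss of two bonds at one carbon. The forecaster judged that bond breaking should dominate at the saddle point. It pictured C3-O6 as partly formed by then, with C2-O6 stretched. It concluded that the transition state should stand roughly midway and be central. The forecaster guessed a value for each of those two lengths and for the barrier.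

Start with O6, the atom that moves. O6 begins on C2, with C2-O6 at 1.36 Å at the reactant end of the path. The saddle point has C2-O6 at 1.99 Å at the transition state. The forecast of 1.85 Å for C2-O6 was 0.14 Å too short, which counts as a hit. O6 finishes on C3, with C3-O6 at 1.34 Å at the product end of the path. The optimised saddle point puts the incoming contact at C3-O6 at 1.73 Å at the transition state. The forecast of 1.95 Å for C3-O6 was 0.22 Å too long. The third bond, between the two carbons, has C3-C2 at 1.54 Å at the reactant end of the path and then C3-C2 at 1.55 Å at the transition state.

Now the electronic side of the same structures. Charges are IAO charges and bond orders are Wiberg bond orders in the IAO basis, at B3LYP-D3(BJ)/def2-SVP. The calculation shows C2-O6 with a bond order of 0.31 at the transition state and C3-O6 with a bond order of 0.48. Beside them stand C3-C2 with a bond order of 0.83 and C2-O9 with a bond order of 2.31. C2-O6 stands at 70% of its change in bond order, and C3-O6 stands at 42% of its change in bond order. C3-C2 stands at 5% of its change in bond order. The three forming and breaking bonds have made 39% of their change in bond order on average, with a synchronicity of 0.57 at the transition state. The blind forecast that the transition state would be central does not hold: this is an early transition state. The path has a single stage. Along the path C3-O6 lags behind C2-O6, and along the path C3-C2 lags behind C2-O6.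

The oxygen in transit carries a charge of -0.16 e on O6 at the reactant end of the path and then a charge of -0.26 e on O6 at the transition state. Its new partner has a charge of 0.28 e on C3 at the reactant end of the path and a charge of 0.34 e on C3 at the transition state. The departing carbon has a charge of 0.49 e on C2 at the reactant end of the path and a charge of 0.47 e on C2 at the transition state.

Energies last. The level is ωB97M-V/def2-TZVP//B3LYP-D3(BJ)/def2-SVP in the gas phase and the energies are given in electronic energy, unless something else is named; a barrier is counted from the minimum at the reactant end of the path. For the whole step the calculation gives a -8.5 kcal/mol reaction energy in electronic energy between the minima at the two ends of the path at ωB97M-V/def2-TZVP//B3LYP-D3(BJ)/def2-SVP in the gas phase. Then the climb. Keeping the structures of the saddle point and of the minima on both sides as B3LYP-D3(BJ)/def2-SVP gave them, the barrier in electronic energy above the minimum at the reactant end of the path in the gas phase is 44.5 kcal/mol at B3LYP-D3(BJ)/def2-SVP, 45.2 kcal/mol at M06-2X/def2-TZVP and 44.1 kcal/mol at ωB97M-V/def2-TZVP. The blind forecast of 48.0 kcal/mol for the barrier in electronic energy above the minimum at the reactant end of the path at ωB97M-V/def2-TZVP//B3LYP-D3(BJ)/def2-SVP in the gas phase was 3.9 kcal/mol too high.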